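`CCC[C:1]#[N+:8][S-:6].CO[CH:7]=[CH2:3]>>CCC[C:1]1=[N:8][S:6][CH2:3][C@H:7]1OC`

`CCC[C:1]#[N+:8][S-:6].CS[CH:7]=[CH2:3]>>CCC[C:1]1=[N:8][S:6][CH2:3][C@@H:7]1SC`

Read from left to right, both reactions drawn here are of one class: each is a 1,3-dipolar cycloaddition of a nitrile sulfide to an alkene.

Both the methoxy member and the methylthio member start from one and the same nitrile sulfide, `CCC[C:1]#[N+:8][S-:6]`. In this molecule a propyl chain ends at C1, C1 is triply bonded to N8, and N8 is bonded to S6; N8 bears a formal positive charge and S6 a formal negative one. The partner in each member is an alkene, with a terminal methylene carbon, C3, doubly bonded to C7, a carbon that bears one hydrogen and one substituent. The drawn changes are the same in both members: the new bonds C1-C7 and S6-C3 form, and no bond breaks. C7-C3 drops to a single bond, and C1-N8, drawn triple in the nitrile sulfide, is drawn double in the product.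

The one group that is changed is the substituent on C7. The methoxy member has a methoxy group there, joined through its oxygen; the methylthio member has a methylthio group, joined through its sulfur. C7 is an end of the new bond C1-C7, and the group sits directly on that atom.

Each product contains a five-membered ring of one sulfur, one nitrogen and three carbons. The ring runs from C1 through N8, S6, C3 and C7 back to C1, with the propyl chain on C1 and the varied group on C7.

The energies at both levels rest on the geometries optimised at B3LYP-D3(BJ)/def2-SVP; the barriers are given in electronic energy, in the gas phase; two barriers that lie 1.0 kcal/mol or less apart count as too close to call; the zero of both barriers is the separated molecules.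

At B3LYP/def2-SVP the calculation gives 16.8 kcal/mol for the methoxy member and 15.8 kcal/mol for the methylthio member: the two lie 1.0 kcal/mol apart, too close to call.

At B3LYP-D3(BJ)/def2-SVP, the methoxy member has a barrier of 7.9 kcal/mol and the methylthio member one of 5.6 kcal/mol; between the two lies a gap of 2.3 kcal/mol, the methylthio member being the lower.

The methoxy member's barrier moves by -8.9 kcal/mol from B3LYP/def2-SVP to B3LYP-D3(BJ)/def2-SVP, the methylthio member's by -10.2 kcal/mol; the gap between the two, counted as the methylthio member's barrier less the methoxy member's, changes from -1.0 kcal/mol to -2.3 kcal/mol, by 1.3 kcal/mol.

For the 522 pairs counted in this class, which 364 reactions make up, barriers move by 9.3 kcal/mol in the median, gaps by 0.6 kcal/mol, each taken without its sign; in eight of ten pairs the gap moves by 1.8 kcal/mol at most; of the 317 pairs whose gap is called at B3LYP/def2-SVP, the order at B3LYP-D3(BJ)/def2-SVP is the same in 227, the reverse in 8 and too close to call in 82; this pair is one of those counted.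

Should a further pair of this class come up, take the gap at B3LYP/def2-SVP as the estimate of the gap at B3LYP-D3(BJ)/def2-SVP, usually to within 1.8 kcal/mol; the barriers themselves move at least twice as far: 9.3 kcal/mol in the median against 0.6 kcal/mol; what is counted is what the change of level does to a pair's gap, not the error of either level.

Here the gap moves by 1.3 kcal/mol, which is within the allowance of 1.8 kcal/mol; the order of the two is too close to call at B3LYP/def2-SVP and called at B3LYP-D3(BJ)/def2-SVP, with the methylthio member the lower.

How often such an estimate holds was counted on some computed cases of the class; for further cases it may hold less often.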